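Let us begin with what the forecaster could see, and what it could not. It could see two structures, the bonds that change, the level, the medium and the question. It could see no number from the calculation. On the board goes the reaction as drawn: `FC(F)(F)[C:5]#[N+:3][O-:1].CC[C:2](C(=O)OC)=[CH2:8]>>CC[C@:2]1(C(=O)OC)[C:5](C(F)(F)F)=[N:3][O:1][CH2:8]1`.

The step drawn here, read from left to right, is a 1,3-dipolar cycloaddition of a nitrile oxide to an alkene.

Partner A is `[O-:1][N+:3]#[C:5]C(F)(F)F`, which bears O1, N3 and C5, and partner B is `[CH2:8]=[C:2](CC)C(=O)OC`, which bears C2 and C8. In partner A, C5 carries the trifluoromethyl group and is triple-bonded to N3, and N3 is joined to O1, which carries the negative charge. In partner B, C2 carries an ethyl group and the ester group and is double-bonded to C8, the terminal methylene. Two bonds form, C5-C2 and O1-C8, and a five-membered ring closes through O1, N3, C5, C2 and C8. C2-C8 drops to a single bond, C5-N3 ends as a double bond, and C2 ends up bonded to four carbons.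

Now we follow the forecaster's reasoning. The forecaster reasoned that the trifluoromethyl group should make partner A electron-poor. It reasoned that the ester group should do the same to partner B. The forecaster concluded that this pairing would be mismatched, and it expected a barrier higher than for a simple alkene. The forecaster expected the quaternary carbon forming at C2 to add to that barrier. It reasoned that the entropy lost on joining two molecules should add to the free-energy barrier as well. The forecaster expected a strongly exergonic step, and it reasoned that the transition state should therefore lie early with both forming bonds long. The forecaster judged C5 to be the more reactive end of partner A. It expected C5-C2 to be somewhat shorter than O1-C8, which should connect to the terminal methylene.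

Now to the calculation. It locates a transition state with a single imaginary frequency of 384i cm-1. The path runs in one stage. The reacting atoms form a ring of five atoms at this saddle point, and its shape is s-cis: the non-reacting carbonyl group on C2 has its oxygen on the same side of its bond to C2 as the double bond C2-C8.

We start with the carbon-carbon contact. The optimised structure has C5-C2 at 2.27 Å at the transition state. The forecast of 2.20 Å for C5-C2 was 0.07 Å too short, which counts as a hit.

At the other end of the forming ring we read O1-C8 at 2.26 Å. The forecast of 2.40 Å for O1-C8 was 0.14 Å too long, which counts as a hit.

Once the ring is closed, we find C5-C2 at 1.53 Å at the product end of the path and O1-C8 at 1.45 Å. Look at the motion across the saddle: of the stretching of the two forming bonds in the imaginary mode, C5-C2 makes up 54%, and of the stretching of the two forming bonds in the imaginary mode, O1-C8 makes up 46%.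

How far have the bonds come? We need a measure for that, and here charges are IAO charges and bond orders are Wiberg bond orders in the IAO basis, at B3LYP-D3(BJ)/def2-SVP. The bond order of C5-C2 at the transition state, 0.27, and that of O1-C8, 0.25, are about the same. Around them in the saddle structure stand C5-N3 with a bond order of 2.08 at the transition state, C2-C8 with a bond order of 1.58 and O1-N3 with a bond order of 1.46. On the scale from one end of the path to the other, C5-C2 stands at 28% of its change in bond order, and O1-C8 stands at 27% of its change in bond order. The two forming bonds have made 27% of their change in bond order on average, and the calculation gives a synchronicity of 0.98 at the transition state. The blind forecast that the transition state would be early holds: the saddle point is early.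

What do the orbitals look like? The calculation places the HOMO of partner A at -8.3 eV at B3LYP-D3(BJ)/def2-SVP and the LUMO of partner A at -1.1 eV at B3LYP-D3(BJ)/def2-SVP. Partner B has the HOMO of partner B at -7.4 eV at B3LYP-D3(BJ)/def2-SVP and the LUMO of partner B at -1.2 eV at B3LYP-D3(BJ)/def2-SVP. The gap from the HOMO of partner A to the LUMO of partner B at B3LYP-D3(BJ)/def2-SVP, 7.1 eV, is larger than the gap from the HOMO of partner B to the LUMO of partner A at B3LYP-D3(BJ)/def2-SVP, 6.3 eV.

We turn to energies now. The level is ωB97M-V/def2-TZVP//B3LYP-D3(BJ)/def2-SVP in the gas phase and the energies are given in free energy (low modes after Grimme, 1 atm), unless something else is named; a barrier is counted from the separated molecules.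

What does it cost to bend each partner into its saddle shape? The electronic distortion energy of partner B at B3LYP-D3(BJ)/def2-SVP in the gas phase, 5.0 kcal/mol, is smaller than that of partner A, 19.0 kcal/mol. Against that cost the calculation sets an electronic interaction energy of -18.1 kcal/mol between the two distorted partners at the transition state at B3LYP-D3(BJ)/def2-SVP in the gas phase.

Over the whole step we arrive at a reaction energy in free energy (low modes after Grimme, 1 atm) between the separate, relaxed molecules of the two sides at ωB97M-V/def2-TZVP//B3LYP-D3(BJ)/def2-SVP in the gas phase that comes to -33.8 kcal/mol.

That leaves the height of the pass. The calculation gives a barrier of 5.8 kcal/mol in electronic energy above the separated molecules at B3LYP-D3(BJ)/def2-SVP in the gas phase.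

Then comes a barrier of 26.4 kcal/mol in free energy (low modes after Grimme, 1 atm) above the separated molecules at ωB97M-V/def2-TZVP//B3LYP-D3(BJ)/def2-SVP in the gas phase.

The blind forecast of 25.0 kcal/mol for the barrier in free energy (low modes after Grimme, 1 atm) above the separated molecules at ωB97M-V/def2-TZVP//B3LYP-D3(BJ)/def2-SVP in the gas phase was 1.4 kcal/mol too low, which counts as a hit.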